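Student: In this step, `C([C@@H]1C[C@H]2c3c(O[C@@](C2)(/C=C/c2ccccc2)O1)[c:7]c(c1C(=O)C[C@@H](Oc31)c1ccccc1)OC[CH:6]=[CH2:1])CCC(=O)OC>>O1[C@]2(O[C@H](CCCC(=O)OC)C[C@@H](c3c1[c:7]1c(c4C(=O)C[C@H](c5ccccc5)Oc43)OC[CH:6][CH2:1]1)C2)/C=C/c1ccccc1`, which bonds change, and what is the barrier?

Tutor: Begin with the bonds. One has to be made: C1-C7 forms. None has to break as drawn, and C1-C6 becomes a single bond. Now read the groups around those atoms. C7 is the aryl carbon drawn as the radical centre, and it bears no hydrogen. One of its ring neighbours carries the ether oxygen of the allyl group, and the other carries a second oxygen. C1 is the methylene end of the allyl group and C6 is its inner carbon, bonded to the methylene group on the ether oxygen. C7, that neighbour, the ether oxygen, the methylene group, C6 and C1 make up the ring that closes. In the product, C1 is bonded to both C6 and C7, and C6 is drawn as the radical centre. In kind, the step is a closure of a six-membered ring by an aryl radical on an allyl group.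

How close do C1 and C7 come at the saddle point, and what does the allyl double bond look like there? For the pair C1 and C7, the optimised structures have C1-C7 measuring 2.38 Å at the saddle and a C1-C7 distance of 1.51 Å at the product end of the path. For the allyl double bond, the three structures show C1-C6 at 1.32 Å in the path's first minimum, a C1-C6 distance of 1.34 Å at the transition state and a C1-C6 distance of 1.48 Å at the end of the path.

Now your second question: what is the barrier, and where does the step come out? For the energies, values are gas-phase electronic energy, measured from the minimum on the reactant side. OrbMol v2 (a neural network potential) provided the coordinates and energies. The climb comes out as a 4.7 kcal/mol barrier. The step as a whole comes with a -40.5 kcal/mol reaction energy, between the minima at either end. One starting conformer stands behind the barrier. The potential was built to copy ωB97M-V in def2-TZVPD.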